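Question: for `C[N:1]([C:5]#N)[C:8](N)=[CH2:3]>>C/[N:1]=[C:8](\N)[CH2:3][C:5]#N`, how high is the barrier, what are the lengths of the two bonds that form and break at the saddle point, and where between reactant and product does the transition state stand?

On seeing the structures, the forecaster thought of a shift of the cyano group from nitrogen to carbon across three atoms. The forecaster reasoned that both nitrogen atoms on the central carbon push electron density toward the methylene carbon, and that this carbon should therefore attack the cyano carbon. It reasoned that the nitrogen bearing the methyl group would give up the cyano group readily, since that nitrogen could take up a double bond to the central carbon. The forecaster pictured a tight ring in which the cyano carbon bridges both of its partners. It argued that a small, linear cyano carbon could interact only poorly with two centres at once, and that charge would separate with nothing around the molecule to help. The barrier was expected to be high on those grounds. The forecaster judged that the product would lie below the reactant, and it thought that this would pull the transition state toward the reactant side. It concluded that the reorganisation of the geometry would offset that pull, so the transition state should be central. Both changing bonds were expected to be partial and stretched, and the forming one was expected to be the longer of the two.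

What can be read off the drawn structures is this. In the reactant `C[N:1]([C:5]#N)[C:8](N)=[CH2:3]` the cyano carbon C5 is bonded to N1, and C8 carries a double bond to the methylene carbon C3. In the product `C/[N:1]=[C:8](\N)[CH2:3][C:5]#N` C5 is bonded to C3. C3-C5 forms and N1-C5 breaks. C8-N1 rises to a double bond, and C3-C8 drops to a single bond. The reacting atoms N1, C8, C3 and C5 form a ring of four atoms at the transition state.

For the geometry of that ring, the calculation gives lengths of 1.93 Å for C3-C5 and 1.46 Å for N1-C5 at the transition state. A word on the electronic measures comes next: the charges are IAO charges and the bond orders are of Wiberg's kind, in the IAO basis, at B3LYP-D3(BJ)/def2-SVP on the data set's geometries. At the saddle point the calculation gives a bond order of 0.50 for C3-C5 at the transition state and a bond order of 0.89 for N1-C5. The two bonds of the backbone show a bond order of 1.37 for C8-N1 and a bond order of 1.13 for C3-C8. On how far each of the two has changed: C3-C5 has made 47% of its change in bond order, and N1-C5 has made 24% of its change in bond order. As an average, the two forming and breaking bonds have made 36% of their change in bond order on average. The charges in the ring show C3 with a charge of -0.47 e, C5 with a charge of 0.15 e and N1 with a charge of -0.13 e.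

Now the energies, with their convention: unless something else is named, an energy here is an electronic energy at B3LYP-D3/TZVP in the gas phase, and a barrier is counted from the reactant as the data set optimised it on its own. The RGD1 data set reports no path followed from this saddle point at a DFT level; it assigned the saddle point to this reaction with a trained classifier; the energies, at B3LYP-D3/TZVP, are the set's own, and the bond orders and charges are ours, at B3LYP-D3(BJ)/def2-SVP on the set's geometries. The calculation gives a barrier of 44.4 kcal/mol in electronic energy at B3LYP-D3/TZVP in the gas phase (above the reactant as the data set optimised it on its own). Between the two sides it gives a -15.8 kcal/mol reaction energy in electronic energy at B3LYP-D3/TZVP in the gas phase (between the molecules of the two sides, each as the data set optimised it on its own). For the back reaction it gives a 60.1 kcal/mol reverse barrier in electronic energy at B3LYP-D3/TZVP in the gas phase (above the product as the data set optimised it on its own).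

The verdicts come item by item. On the barrier: the blind forecast of 35.0 kcal/mol for the barrier in electronic energy at B3LYP-D3/TZVP in the gas phase (above the reactant as the data set optimised it on its own) came out 9.4 kcal/mol too low. On the forming bond: the blind forecast of 2.10 Å for C3-C5 at the transition state came out 0.17 Å too long. On the breaking bond: the forecast of 1.90 Å for N1-C5 came out 0.44 Å too long. On the position of the transition state: the blind forecast that the transition state would be central does not hold: the transition state is early.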